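Let us begin with what the forecaster could see: the two reactants, the product, the bonds that change, the level and the medium. What it could not see was any number of the calculation. We put the same drawing on the board: `Clc1ccc([N:3]=[N+:9]=[N-:2])cc1.O=C(C(F)(F)F)[CH:7]=[CH2:1]>>O=C(C(F)(F)F)[C@@H:7]1[N:3](c2ccc(Cl)cc2)[N:9]=[N:2][CH2:1]1`.

As drawn, from left to right, this step is a 1,3-dipolar cycloaddition of an azide to an alkene.

Partner A is `[N-:2]=[N+:9]=[N:3]c1ccc(Cl)cc1`, which bears N2, N3 and N9, and partner B is `[CH2:1]=[CH:7]C(=O)C(F)(F)F`, which bears C1 and C7.

Let us read the drawing slowly. In partner A the chain runs from N3, which carries the aryl ring with its chlorine, through the central N9 to the terminal N2. N9 carries the formal positive charge and N2 the formal negative one. In partner B, C7 carries the trifluoromethyl ketone group and C1 is the methylene end of the double bond. The product joins N3 to C7 and N2 to C1, so N3-C7 and N2-C1 form and a ring of five atoms closes. C7-C1 drops to a single bond, and so does N3-N9.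

From these structures the forecaster reasoned that partner B would be strongly electron-poor because the trifluoromethyl ketone group would draw density out of C1 and C7. It reasoned that the filled orbital of partner A would donate into the empty orbital of partner B. The forecaster expected the largest coefficient of that empty orbital to sit on C1, and it mistook N2 for the most nucleophilic end of partner A, which in an azide is the substituted nitrogen, here N3. The aryl group was thought to pull density away from N3. The forecaster concluded that N2-C1 would be the shorter of the two new bonds at the transition state and that N3-C7 would still be long. The forecaster reasoned that so activated an alkene and a strongly exothermic reaction would put the transition state early on the path. It expected both nitrogen-carbon distances to be still far from bonding values there. It guessed a height for the barrier and a distance for each new bond.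

Now we turn to the calculation, and we take the geometry of the saddle point before anything else. At the carbon that bears the ketone group, the optimised structure has N3-C7 at 2.22 Å at the transition state. The forecast of 2.35 Å for N3-C7 was 0.13 Å too long, which counts as a hit.

At the methylene end, the same structure has N2-C1 at 1.95 Å. The forecast of 2.10 Å for N2-C1 was 0.15 Å too long, which counts as a hit.

For scale, the product end of the path has N3-C7 at 1.46 Å at the product end of the path and N2-C1 at 1.48 Å.

We also want a second measure of each bond, one that does not rest on distance. The charges are IAO charges and the bond orders are of Wiberg's kind, in the IAO basis, at B3LYP-D3(BJ)/def2-SVP. The two new bonds carry an N3-C7 bond order of 0.28 at the transition state and an N2-C1 bond order of 0.48. Within the two partners, the calculation has an N3-N9 bond order of 1.41, a C7-C1 bond order of 1.42 and an N2-N9 bond order of 2.04.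

How far has each new bond come? N3-C7 stands at 29% of its change in bond order, and N2-C1 stands at 48% of its change in bond order. N2-C1 is further along than N3-C7 at the transition state, and the structure has a synchronicity of 0.76 at the transition state. On average the two forming bonds stand at 39% of their change in bond order at the transition state. The blind forecast that the transition state would be early holds: this is an early transition state.

That leaves the energy, and we need to fix our terms before we write any of it down. The level is ωB97M-V/def2-TZVP//B3LYP-D3(BJ)/def2-SVP in the gas phase, the energies are given in electronic energy and a barrier is counted from the separated molecules, unless something else is named. Across the whole step, the calculation gives a reaction energy of -26.7 kcal/mol in electronic energy between the separate, relaxed molecules of the two sides at ωB97M-V/def2-TZVP//B3LYP-D3(BJ)/def2-SVP in the gas phase.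

We can take the climb apart into what each partner pays to reach its shape at the saddle point and what the two recover from each other. The electronic distortion energy of partner B at B3LYP-D3(BJ)/def2-SVP in the gas phase, 8.5 kcal/mol, is smaller than that of partner A, 23.2 kcal/mol. The 23.2 kcal/mol of electronic energy to distort partner A, the 8.5 kcal/mol of electronic energy to distort partner B and the electronic interaction energy of -22.5 kcal/mol between them add up to the barrier of 9.2 kcal/mol in electronic energy above the separated molecules at B3LYP-D3(BJ)/def2-SVP in the gas phase.

One entry remains on the board. The climb itself comes out as a 16.5 kcal/mol barrier in electronic energy above the separated molecules at ωB97M-V/def2-TZVP//B3LYP-D3(BJ)/def2-SVP in the gas phase. The blind forecast of 16.0 kcal/mol for the barrier in electronic energy above the separated molecules at ωB97M-V/def2-TZVP//B3LYP-D3(BJ)/def2-SVP in the gas phase was 0.5 kcal/mol too low, which counts as a hit.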